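The drawing to keep in front of me: `COC[N:4]=[N+:1]=[N-:2].CCC/[CH:7]=[CH:3]/C>>CCC[C@@H:7]1[N:4](COC)[N:1]=[N:2][C@H:3]1C`. N4 carries the methoxymethyl group, N1 sits in the middle of the three nitrogens, and N2 is the bare terminal nitrogen. On the other molecule, C7 bears a propyl chain and C3 bears a methyl group, and each of these two carbons also has one hydrogen. N4-C7 forms, N2-C3 forms, and a five-membered ring of C7, N4, N1, N2 and C3 closes. N4-N1 drops to a single bond, and C7-C3 drops to a single bond.

The step drawn here, read from left to right, is a 1,3-dipolar cycloaddition of an azide to an alkene.

How high is the barrier of this step? In which kind of energy is it quoted, and from which zero is it counted? One saddle point carries several correct numbers, and I want them in order.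

Ground rule for these notes: what follows is electronic energy at ωB97M-V/def2-TZVP on geometries from B3LYP-D3(BJ)/def2-SVP in the gas phase, with each barrier counted from the separated molecules, wherever nothing else is named. The calculation finds a barrier of 20.4 kcal/mol at ωB97M-V/def2-TZVP//B3LYP-D3(BJ)/def2-SVP in the gas phase, in electronic energy, above the separated molecules. Zero-point energy is the next kind, and with it the saddle point stands at a barrier of 21.3 kcal/mol at ωB97M-V/def2-TZVP//B3LYP-D3(BJ)/def2-SVP in the gas phase, in electronic energy with zero-point energy, above the separated molecules.

The enthalpy of activation is the heat content of the transition state minus that of the starting molecules at constant pressure, with zero-point and thermal energy included. For this step the computed value is a barrier of 20.8 kcal/mol at ωB97M-V/def2-TZVP//B3LYP-D3(BJ)/def2-SVP in the gas phase, in enthalpy, above the separated molecules.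

Free energy comes after that, and here the entry is a barrier of 34.1 kcal/mol at ωB97M-V/def2-TZVP//B3LYP-D3(BJ)/def2-SVP in the gas phase, in free energy (harmonic, 1 atm), above the separated molecules. The low modes get their own treatment in the next entry, a barrier of 34.9 kcal/mol at ωB97M-V/def2-TZVP//B3LYP-D3(BJ)/def2-SVP in the gas phase, in free energy (low modes after Grimme, 1 atm), above the separated molecules. Last on this line is the standard state. With harmonic modes the calculation has a barrier of 32.2 kcal/mol at ωB97M-V/def2-TZVP//B3LYP-D3(BJ)/def2-SVP in the gas phase, in free energy (harmonic, 1 M), above the separated molecules. With the Grimme treatment the entry is a barrier of 33.0 kcal/mol at ωB97M-V/def2-TZVP//B3LYP-D3(BJ)/def2-SVP in the gas phase, in free energy (low modes after Grimme, 1 M), above the separated molecules.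

So far every count began at the separated molecules. The two partners also form a complex, and that is a zero of its own. Counted from there, the saddle point stands at a barrier of 24.2 kcal/mol at ωB97M-V/def2-TZVP//B3LYP-D3(BJ)/def2-SVP in the gas phase, in electronic energy, above the complex of the two partners. The same start in free energy yields a barrier of 27.3 kcal/mol at ωB97M-V/def2-TZVP//B3LYP-D3(BJ)/def2-SVP in the gas phase, in free energy (harmonic, 1 M), above the complex of the two partners.

How far apart do the two zeros lie? Counted from the complex of the two partners the barrier in electronic energy at B3LYP-D3(BJ)/def2-SVP in the gas phase is 5.9 kcal/mol higher than counted from the separated molecules. Keep basis-set superposition in mind: with a double-zeta basis, partners that sit close use each other's basis functions, so the complex and the saddle point both come out a few kcal/mol too low relative to the separated molecules.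

Now, where does the step lead? The step ends on a -26.9 kcal/mol reaction energy at ωB97M-V/def2-TZVP//B3LYP-D3(BJ)/def2-SVP in the gas phase, in electronic energy, between the minima at the two ends of the path. The path also has a -22.0 kcal/mol reaction energy at B3LYP-D3(BJ)/def2-SVP in the gas phase, in electronic energy, between the minima at the two ends of the path.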